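Bonds to make and break, read off `C/[N:6]=[C:1](\C)[CH-:5][N+:8]#[C:2]c1cccc(F)c1>>C[n:6]1[c:1](C)[cH:5][n:8][c:2]1-c1cccc(F)c1`: C2-N6 is the one to make, nothing breaks outright, and C2-N8, C1-N6 and C5-C1 each change their order. As drawn, from left to right, this step is a ring closure of a C-imidoyl nitrile ylide to an imidazole.

Notes on the reactant, walking along the chain from the nitrogen end. N6 carries a methyl group and a double bond to C1. C1 carries the other methyl group and a single bond to C5. C5 bears one hydrogen and the formal negative charge, and a single bond joins it to N8. N8 holds the formal positive charge and a triple bond to C2. C2 carries the benzene ring, which has its fluorine meta to C2. The two formal charges cancel, so the molecule is neutral overall. The open chain therefore runs N6, C1, C5, N8, C2, with N6 and C2 as its two ends.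

Now the changes, using the drawing of the product with localised bonds. C2-N6 forms between the two ends of the chain, and that new bond closes a five-membered ring. C1-N6 drops to a single bond. C5-C1 rises to a double bond. C2-N8 drops to a double bond. Both formal charges are gone from the product. N6 now bears three single bonds, to its methyl group, C1 and C2. C2 bears the fluorophenyl group, and N8 bears no substituent. The two methyl groups and the fluorophenyl group stay attached where they were.

On geometries from B3LYP-D3(BJ)/def2-SVP throughout: electronic energies in the gas phase, with barriers from the reactant at its lowest located minimum. The barrier of this step: 1.8 kcal/mol at B3LYP/def2-SVP; 1.3 kcal/mol at B3LYP-D3(BJ)/def2-SVP; the move, -0.5 kcal/mol. The class's own record, 42 steps computed alike: a median move of -0.9 kcal/mol, eight of ten from -1.2 kcal/mol to 0.0 kcal/mol: this step lies inside that span. For a next step of this class computed alike: add the class's median to the barrier at B3LYP/def2-SVP and allow for 0.9 kcal/mol: in eight of ten or more of these steps the sum lay that near the barrier at B3LYP-D3(BJ)/def2-SVP. This step's own sum, 0.9 kcal/mol, misses its barrier at B3LYP-D3(BJ)/def2-SVP by 0.4 kcal/mol: within the allowance; taken as it is, the barrier at B3LYP/def2-SVP misses that at B3LYP-D3(BJ)/def2-SVP by 0.5 kcal/mol; this step is one of the 42 steps counted.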